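`C[N+:6]([CH-:2][C:8](C1CCC1)=[CH2:3])=[CH2:5]>>C[N:6]1[CH:2]=[C:8](C2CCC2)[CH2:3][CH2:5]1`

`C[Si](C)(C)[C:8](=[CH2:3])[CH-:2][N+:6](C)=[CH2:5]>>C[Si](C)(C)[C:8]1=[CH:2][N:6](C)[CH2:5][CH2:3]1`

As drawn, from left to right, either reaction is a 1,5-electrocyclisation of a C-vinyl azomethine ylide.

The two structures differ at a single position, the group on C8: the cyclobutyl member carries a cyclobutyl ring there, bonded through one of its ring carbons, and the trimethylsilyl member carries a silicon atom with three methyl groups, bonded to C8 through silicon. Each reactant is an open-chain ylide. N6 bears the formal positive charge, a methyl group and a double bond to the methylene carbon C5, and it is also bonded to C2, which bears the formal negative charge. C2 is joined to C8, and C8 is double-bonded to the terminal methylene carbon C3. In both reactions C5-C3 forms and closes the ring. N6-C5 drops to a single bond, C8-C3 drops to a single bond, and C2-C8 rises to a double bond; in the drawing no bond breaks, and both formal charges disappear. The changed group stands on C8, an atom that gains no new neighbour, directly next to C3, one end of the new bond. The products are neutral five-membered rings, one bearing the cyclobutyl group and the other the trimethylsilyl group.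

At 1.0 kcal/mol or less a gap counts as too close to call; both kinds of energy rest on the geometries computed at B3LYP-D3(BJ)/def2-SVP, and the harmonic frequencies are computed there too; the numbers compared are barriers at B3LYP-D3(BJ)/def2-SVP in the gas phase; a barrier means, for both members, the height above the reactant at its lowest located minimum; a zero-point-corrected energy holds the electronic energy and the zero-point energy of the harmonic vibrations. The barriers in electronic energy are 10.3 kcal/mol for the cyclobutyl member and 8.2 kcal/mol for the trimethylsilyl member: the two lie 2.1 kcal/mol apart, and the trimethylsilyl member has the lower barrier. The cyclobutyl member's barrier stands at 10.1 kcal/mol and the trimethylsilyl member's at 7.9 kcal/mol in the zero-point-corrected energy: the two lie 2.2 kcal/mol apart, and the trimethylsilyl member has the lower barrier. From electronic energy to the zero-point-corrected energy the cyclobutyl member's barrier moves by -0.2 kcal/mol and the trimethylsilyl member's by -0.3 kcal/mol; with its sign, as the trimethylsilyl member's barrier less the cyclobutyl member's, the gap reads -2.1 kcal/mol and then -2.2 kcal/mol: a move of 0.1 kcal/mol. For the 123 pairs counted in this class, which 79 reactions make up, the median size of a barrier's move is 0.2 kcal/mol, that of a gap's move 0.1 kcal/mol; 0.3 kcal/mol or less holds for eight of ten gaps; of the 61 pairs whose gap is called in electronic energy, the order is kept in the zero-point-corrected energy by 61, turned round by none and too close to call for none; this pair is among those counted. With a further pair of the class in view, the gap in electronic energy carries over to the zero-point-corrected energy as it is, within 0.3 kcal/mol in eight cases of ten; the barriers themselves move at least twice as far: 0.2 kcal/mol in the median against 0.1 kcal/mol; these numbers leave aside how near the harmonic treatment comes to the truth. Here the gap moves by 0.1 kcal/mol and so lies within the 0.3 kcal/mol that eight of ten keep; the pair's order holds: the trimethylsilyl member has the lower barrier in electronic energy and in the zero-point-corrected energy.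

How often such an estimate holds was counted on some computed cases of the class; for further cases it may hold less often.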